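A forecaster working blind had the structures, the bonds that change, the level and the medium in front of it, and no number from the calculation. Its material was this reaction: `CC[CH2:5]\[CH:1]=[CH:3]/[CH:8]=[CH:10]\[CH:4]=[CH:9]\OC>>CC/[CH:5]=[CH:1]/[CH:3]=[CH:8]\[CH:10]=[CH:4]/[CH2:9]OC`. As drawn, from left to right, this step is a [1,7]-sigmatropic hydrogen shift.

In the reactant, C5 is a saturated carbon that bears the ethyl group and H5. It is joined to C1, and the chain runs on through C3, C8, C10 and C4 to C9, which bears the methoxy group. Double bonds stand at C1-C3, C8-C10 and C4-C9. On going to the product, H5-C5 breaks and H5-C9 forms. C1-C3, C8-C10 and C4-C9 each drop to a single bond, and C5-C1, C3-C8 and C10-C4 each rise to a double bond. The product has C9 saturated, carrying H5 and the methoxy group, and a conjugated triene running from C5 to C4.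

From the structures alone the forecaster reasoned that H5 would move as a single unit with its bonding pair shared between C5 and C9. The two partial bonds at the saddle point should then be close to equal in length. Each was expected to be stretched relative to a normal carbon-hydrogen bond. The forecaster argued that conjugation of the oxygen lone pair into the triene would be lost once C9 became saturated. It reasoned that the step should be roughly thermoneutral to mildly uphill, and that such a balanced, concerted cyclic step should have a central saddle point. For the height of the barrier, the forecaster judged that a favourable orbital topology should hold it down. It reasoned that coiling the chain into a helix should add some cost.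

The calculation locates a saddle point with a single imaginary frequency of 1412i cm-1, and the path runs in one stage. The breaking bond comes first into view, with H5-C5 at 1.11 Å at the reactant end of the path, and the optimised saddle point has H5-C5 at 1.39 Å at the transition state. The forecast of 1.42 Å for H5-C5 is 0.03 Å longer than the calculated value and counts as a hit. On the receiving side, the path has H5-C9 at 1.11 Å at the product end of the path, and the saddle point has H5-C9 at 1.35 Å at the transition state. The forecast of 1.44 Å for H5-C9 is 0.09 Å longer than the calculated value and counts as a hit. H5-C5 at the transition state, 1.39 Å, is longer than H5-C9, 1.35 Å.

The next question concerns the electrons shared in these bonds. By bond order is meant the Wiberg bond order in the IAO basis, by charge the IAO charge, at B3LYP-D3(BJ)/def2-SVP. The two bonds to the migrating hydrogen have an H5-C9 bond order of 0.47 at the transition state and an H5-C5 bond order of 0.43. H5-C9 has covered 51% of the way to its product bond order, and H5-C5 has covered 55% of the way to its product bond order. On average the two forming and breaking bonds stand at 53% of their change in bond order, and the computed structure has a synchronicity of 0.97 at the transition state. The blind forecast that the transition state would be central holds: the saddle point is central. At the transition state, H5-C5 and H5-C9 are about equally far along. The motion of the hydrogen is shared out in the same way: of the stretching of the two forming and breaking bonds in the imaginary mode, H5-C9 makes up 48%.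

Along the carbon chain, the saddle point has a C5-C1 bond order of 1.36 at the transition state, a C3-C8 bond order of 1.43 and a C10-C4 bond order of 1.49. The remaining chain bonds show a C1-C3 bond order of 1.44, a C8-C10 bond order of 1.39 and a C4-C9 bond order of 1.28. At the carbon that gives up the hydrogen stand a charge of -0.23 e on C5 at the reactant end of the path and a charge of -0.17 e on C5 at the transition state. At the carbon that receives it stand a charge of 0.08 e on C9 at the reactant end of the path and a charge of 0.02 e on C9 at the transition state.

What remains is the energy of the step. Barriers are counted from the reactant at its lowest located minimum; unless something else is named they are given in electronic energy, in the gas phase, at ωB97M-V/def2-TZVP//B3LYP-D3(BJ)/def2-SVP. The two ends of the step are set apart by a 5.5 kcal/mol reaction energy in electronic energy between the separate, relaxed molecules of the two sides at ωB97M-V/def2-TZVP//B3LYP-D3(BJ)/def2-SVP in the gas phase. The barrier in electronic energy above the reactant at its lowest located minimum in the gas phase, always with the saddle point and the minima on both sides as optimised at B3LYP-D3(BJ)/def2-SVP, comes to 26.2 kcal/mol at B3LYP-D3(BJ)/def2-SVP, 27.2 kcal/mol at B3LYP-D3(BJ)/6-31G(d), 27.9 kcal/mol at B3LYP-D3(BJ)/def2-TZVP, 30.3 kcal/mol at M06-2X/6-31G(d) and 31.8 kcal/mol at ωB97M-V/def2-TZVP. The blind forecast of 25.0 kcal/mol for the barrier in electronic energy above the reactant at its lowest located minimum at ωB97M-V/def2-TZVP//B3LYP-D3(BJ)/def2-SVP in the gas phase lies 6.8 kcal/mol under the calculated value.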